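An aziridine fused to a four-membered ring: that is the forecaster's first thought, and it expected the shared bond to be the one that goes. I want to follow that thought before I touch any number.

I read the reactant, `CC1[N:4]2[C:7](C)=[CH:6][C:2]12O`. N4 is bonded to C2 and to C7. C2 carries the hydroxyl group and is bonded to C6. C7 carries a methyl group and is drawn with a double bond to C6. The remaining ring carbon carries the other methyl group and closes the three-membered ring with C2 and N4. Now the product, `CC1[N:4]=[C:7](C)[CH:6]=[C:2]1O`. One five-membered ring is left. C2-N4 breaks. C2-C6 rises to a double bond. C7-C6 drops to a single bond. C7-N4 rises to a double bond. That is all I can read from the drawings.

Now the reasoning on the barrier. The forecaster reasoned that this is a four-electron ring opening that would have to pass through a twisted and formally forbidden geometry. It thought that the climb should therefore stay real in spite of all the energy set free. The forecaster argued that the hydroxyl group on C2 could support positive or radical character growing at that carbon. It reasoned that the breaking bond would turn polar, with negative charge expected on N4. The forecaster assumed that the two methyl groups would weaken the central bond slightly. It concluded that the barrier should lie below that of the parent hydrocarbon system.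

Then the geometry. The forecaster thought that the large release of energy should pull the saddle point forward in energy terms. It reasoned that the motion would be mainly one bond stretching while the bicyclic core flattens. The forecaster pictured a clearly stretched C2-N4 and a partly flattened ring, and it judged that the position would be central.

I commit to that picture and turn to the calculation. The shape of the path comes up at once: the path has a single stage. The calculation finds C2-N4 at 1.51 Å at the reactant end of the path and C2-N4 at 1.92 Å at the transition state. The saddle point carries a single imaginary frequency of 467i cm-1.

How far has the bond gone? A convention is needed here: bond orders are Wiberg bond orders in the IAO basis and charges are IAO charges, at B3LYP-D3(BJ)/def2-SVP. The calculation gives a C2-N4 bond order of 0.50 at the transition state, and C2-N4 stands at 49% of its change in bond order. For the other three bonds it gives a C2-C6 bond order of 0.99, a C7-C6 bond order of 1.65 and a C7-N4 bond order of 1.13.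

Where does the charge sit? At the start the calculation puts C2 with a charge of 0.31 e at the reactant end of the path and N4 with a charge of -0.36 e. At the saddle point it puts C2 with a charge of 0.35 e at the transition state and N4 with a charge of -0.48 e.

Now I need energies, and one more convention: barriers are counted from the minimum at the reactant end of the path; unless something else is named they are given in electronic energy, in the gas phase, at ωB97M-V/def2-TZVP//B3LYP-D3(BJ)/def2-SVP. The calculation gives an 11.7 kcal/mol barrier in electronic energy above the minimum at the reactant end of the path at ωB97M-V/def2-TZVP//B3LYP-D3(BJ)/def2-SVP in the gas phase. Across the levels, the same saddle point gives a barrier in electronic energy above the minimum at the reactant end of the path in the gas phase of 9.5 kcal/mol at B3LYP-D3(BJ)/def2-SVP, 13.8 kcal/mol at M06-2X/def2-TZVP and 11.7 kcal/mol at ωB97M-V/def2-TZVP. For the whole step it gives a reaction energy of -55.7 kcal/mol in electronic energy between the minima at the two ends of the path at ωB97M-V/def2-TZVP//B3LYP-D3(BJ)/def2-SVP in the gas phase.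

I go through the items one by one. On the C2-N4 distance: the blind forecast of 2.05 Å for C2-N4 at the transition state came out 0.13 Å too long, which counts as a hit. On the position of the saddle point: the blind forecast that the transition state would be central holds: the saddle point is central. On the barrier: the blind forecast of 22.0 kcal/mol for the barrier in electronic energy above the minimum at the reactant end of the path at ωB97M-V/def2-TZVP//B3LYP-D3(BJ)/def2-SVP in the gas phase came out 10.3 kcal/mol too high.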